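Notes for later, one step, read off the drawing. In `O=[c:1]1[o:8][c:2](-c2ccc(Oc3ccccc3)cc2)[n:4][s:3]1>>O=[C:1]=[O:8].c1ccc(Oc2ccc([C:2]#[N+:4][S-:3])cc2)cc1`, C2 carries a phenyl ring, and that ring has a phenoxy group at its para position; C1 carries an exocyclic oxygen as a carbonyl group. As drawn, from left to right, this step is a loss of carbon dioxide from a 1,3,4-oxathiazol-2-one to a nitrile sulfide.

The reactant is `O=[c:1]1[o:8][c:2](-c2ccc(Oc3ccccc3)cc2)[n:4][s:3]1`. Its heterocycle is a five-membered ring made of one sulfur, one nitrogen, one oxygen and two carbons. Going round it once: C1 is bonded to O8 and to S3, O8 to C2, C2 to N4, and N4 to S3. N4 and S3 carry no substituent, and no ring atom bears a hydrogen. As drawn, the reactant has no formal charges, and C2-N4 is the double bond inside the ring.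

The product side has two molecules. One is `O=[C:1]=[O:8]`, carbon dioxide, made up of C1, O8 and the former carbonyl oxygen, with C1 double-bonded to each oxygen. The other is `c1ccc(Oc2ccc([C:2]#[N+:4][S-:3])cc2)cc1`, the nitrile sulfide, an open chain running from the aryl group through C2 and N4 to S3 at its end. N4 has a formal plus charge there, S3 a formal minus charge, and C2-N4 is drawn as a triple bond.

Two bonds break, C2-O8 and S3-C1, and the ring is gone on the product side. No pair of atoms that was unbonded in the reactant is bonded in the products. C1-O8 rises to a double bond.

Only the level of the energy changes: the geometries are those of B3LYP-D3(BJ)/def2-SVP; a reaction energy is the difference between the separate, relaxed molecules of the two sides; the energies are electronic, in the gas phase. This step's reaction energy reads 14.8 kcal/mol at B3LYP-D3(BJ)/def2-SVP and 11.8 kcal/mol at B3LYP-D3(BJ)/def2-TZVP; that is a shift of -3.0 kcal/mol. For this class (261 counted steps), shifts run from -3.2 kcal/mol to -2.2 kcal/mol in eight cases of ten, with a median of -2.9 kcal/mol; this step is among those counted and lies inside that span. For a further step of this class, take 2.9 kcal/mol off its reaction energy at B3LYP-D3(BJ)/def2-SVP to estimate the one at B3LYP-D3(BJ)/def2-TZVP, with a margin of 0.7 kcal/mol, as far as that span reaches from the median; that margin is on the change of level alone. Worked on this step, 14.8 kcal/mol less 2.9 kcal/mol makes 11.9 kcal/mol, against 11.8 kcal/mol at B3LYP-D3(BJ)/def2-TZVP; the difference, 0.1 kcal/mol, is inside the margin. On the same geometries the more reliable ωB97M-V/def2-TZVP gives this step a reaction energy of +21.8 kcal/mol.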